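`COC(=O)[N+:3](=[O:8])[O-:1].C[CH:5]=[CH2:9]`

My two reactions differ only in the group on C5, so what does swapping methyl for methoxycarbonyl do?

Let's begin with that one change. In both reactions `COC(=O)[N+:3](=[O:8])[O-:1]` is the same molecule. Its partner is `[CH2:9]=[CH:5]C` in the methyl member and `[CH2:9]=[CH:5]C(=O)OC` in the methoxycarbonyl member. The group that varies sits directly on a reacting atom: C5 is the carbon where O1-C5 forms, and the other end of the double bond, C9, is the methylene end, where O8-C9 forms.

That leaves two open questions. How high is the barrier in each member, and what does each transition state look like?

Take the energies to begin with: what follows is electronic energy at ωB97M-V/def2-TZVP on geometries from B3LYP-D3(BJ)/def2-SVP in the gas phase wherever nothing else is named, with each barrier counted from the separated molecules. In the calculation, going from the methyl member to the methoxycarbonyl member lowers the barrier in electronic energy above the separated molecules at ωB97M-V/def2-TZVP//B3LYP-D3(BJ)/def2-SVP in the gas phase by 4.7 kcal/mol, from 22.8 kcal/mol to 18.1 kcal/mol.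

Now the transition states. Each one is endo, with the reacting atoms in a ring of five atoms, and the methoxycarbonyl member is also s-cis. For the terms we need here, charges are IAO charges and bond orders are Wiberg bond orders in the IAO basis, at B3LYP-D3(BJ)/def2-SVP.

The group stands on C5, so let's ask about O1-C5 to start with. How far has that bond come in each member? The calculation finds that the two members are about the same in the share of its change in bond order that O1-C5 has made and the charge on O8, all at the transition state.

The other new bond is O8-C9, at the methylene end. How far has it come? The share of its change in bond order that O8-C9 has made at the transition state of the methoxycarbonyl member, 61%, is larger than that at the transition state of the methyl member, 49%. Looking at one member alone, O8-C9 and O1-C5 are about equally far along at the transition state of the methyl member. Along the path, the transition state is central in both members.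

Next come the charges on the reacting atoms, starting at the carbon that carries the group. The charge on C5 at the transition state of the methoxycarbonyl member, -0.14 e, is more negative than that at the transition state of the methyl member, -0.05 e. At the oxygen bonding to that carbon, the charge on O1 at the transition state of the methyl member, -0.34 e, is more negative than that at the transition state of the methoxycarbonyl member, -0.30 e. At the methylene end, the charge on C9 at the transition state of the methyl member, -0.20 e, is more negative than that at the transition state of the methoxycarbonyl member, -0.14 e.

Where does the step end? Each member closes its ring, `COC(=O)N1OC[C@@H](C)O1` for the methyl member and `COC(=O)[C@@H]1CON(C(=O)OC)O1` for the methoxycarbonyl member. By the calculation, the reaction energy in electronic energy between the separate, relaxed molecules of the two sides at ωB97M-V/def2-TZVP//B3LYP-D3(BJ)/def2-SVP in the gas phase for the methyl member, -21.6 kcal/mol, is lower than that for the methoxycarbonyl member, -17.8 kcal/mol.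

Does the barrier go along with the share of change in O8-C9 at the transition state?

In this pair the lower barrier in electronic energy above the separated molecules at ωB97M-V/def2-TZVP//B3LYP-D3(BJ)/def2-SVP in the gas phase goes with the larger share of its change in bond order that O8-C9 has made at the transition state.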